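`CO[c:8]1o[cH:2][cH:3][cH:1]1.C[N:9]=[O:7]`

Two bonds have to be made: C8-N9 forms between the methoxy-bearing ring carbon of the furan and the nitroso nitrogen, and C2-O7 forms between the other carbon next to the ring oxygen and the nitroso oxygen. No bond breaks as drawn, yet four bonds change their order in the same step: C1-C3 rises to a double bond, while C8-C1, C3-C2 and N9-O7 each drop to a single bond. The carbons C8, C1, C3 and C2 belong to the diene `CO[c:8]1o[cH:2][cH:3][cH:1]1`, a five-membered furan ring that carries a methoxy group. The ring oxygen is bonded to C8 and to C2, the two end carbons of the diene. C8 bears the methoxy group and no hydrogen; C2 bears one hydrogen, as do C1 and C3. The partner is nitrosomethane `C[N:9]=[O:7]`, in which N9 is doubly bonded to O7 and carries a methyl group, while O7 has no further substituent. The methoxy-bearing end of the diene meets the methyl-bearing nitrogen, and the end with the hydrogen meets the unsubstituted oxygen. The product `CO[C@:8]12O[C@H:2]([CH:3]=[CH:1]1)[O:7][N:9]2C` is bicyclic. C8 and C2 are its two bridgeheads, and three bridges link them: the former ring oxygen, alone; the carbons C1 and C3, joined by the one carbon-carbon double bond left in the molecule; and the pair N9 and O7, joined by a single bond. The two bridges of two atoms make up a six-membered ring with the bridgeheads, and each of them makes up a five-membered ring with the oxygen bridge. The methoxy group ends up on bridgehead C8, which also holds N9, the bridging oxygen and C1. The hydrogen stays on bridgehead C2, which also holds O7, the bridging oxygen and C3. The methyl group stays on N9, the bridge atom next to C8.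

54 reactions that we have computed ourselves make up a card of this reaction's class: each, as drawn, a hetero-Diels-Alder reaction of a diene with a heterodienophile, each with a path that joins its two ends; all of them are computed here along the path that takes the exo approach, form pairings other than those of a cyclopentadiene, a furan, butadiene or a 1-substituted open-chain diene with an aliphatic aldehyde, and have 7 to 10 non-hydrogen atoms in all. At ωB97M-V/def2-TZVP//B3LYP-D3(BJ)/def2-SVP in the gas phase, all energies are electronic; a barrier counts from the separated molecules. From 19.9 kcal/mol to 29.4 kcal/mol run the middle eight tenths of the card's barriers; the median of all is 22.3 kcal/mol. The card's test on itself: each member is left out in turn and given the median of the others; the mean absolute error is 2.8 kcal/mol, and 52% of the estimates lie within two kcal/mol. This reaction's own estimate, made without it, is 22.3 kcal/mol. The barrier from the calculation itself is 20.2 kcal/mol. That lies inside the span of the card's middle eight tenths. The estimate is 2.1 kcal/mol too high; this miss is smaller than the card's mean error, 2.8 kcal/mol. At the saddle point, C8-N9 measures 1.74 Å to 2.08 Å in eight of ten of the card's reactions, 1.95 Å by the card's estimate and 1.74 Å in the calculation; C2-O7 measures 2.00 Å to 2.30 Å in eight of ten of the card's reactions, 2.19 Å by the card's estimate and 2.10 Å in the calculation. The saddle point is central, judged by how far the bond changes have come.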